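`CO[B:9](OC)[CH2:2][C:8]#[C:6]c1ccoc1.[CH2:5]=[O:1]`

Boron B9 in `CO[B:9](OC)[CH2:2][C:8]#[C:6]c1ccoc1` carries two methoxy groups and the methylene carbon C2; C2 is bonded to C8, and C8 is joined by a triple bond to C6, which bears a furan ring. The partner `[CH2:5]=[O:1]` is formaldehyde, with C5 as its carbonyl carbon and O1 as its oxygen. Drawn as a whole, the step is `CO[B:9](OC)[CH2:2][C:8]#[C:6]c1ccoc1.[CH2:5]=[O:1]>>CO[B:9](OC)[O:1][CH2:5][C:6](c1ccoc1)=[C:8]=[CH2:2]`. As drawn, from left to right, this step is a propargylboration of an aldehyde, in which the far end of the triple bond takes the carbonyl carbon over a ring of six. Two bonds form, C6-C5 and B9-O1, and one breaks, C2-B9. As drawn, C8-C2 rises to a double bond and O1-C5 drops to a single bond, while C6-C8 goes from triple to double.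

From these structures the forecaster reasoned that the two methoxy groups would push electron density into the empty boron orbital and dampen the Lewis acidity needed to activate the carbonyl. It thought that the small, reactive formaldehyde should keep the barrier from rising too far. The furan ring on C6 was thought to change little on either side. The forecaster argued that the rigid propargylic framework would pay some cost as C6 bends toward C5. The forecaster reasoned that a strong boron-oxygen bond and a new carbon-carbon single bond would replace a weaker boron-carbon bond and the carbonyl pi bond. It expected a clearly downhill step, with the change from alkyne to allene nearly neutral.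

In this discussion, what follows is electronic energy at ωB97M-V/def2-TZVP on geometries from B3LYP-D3(BJ)/def2-SVP in the gas phase wherever nothing else is named, with each barrier counted from the separated molecules. The calculation gives the step a barrier of 4.9 kcal/mol in electronic energy above the separated molecules at ωB97M-V/def2-TZVP//B3LYP-D3(BJ)/def2-SVP in the gas phase. The blind forecast of 18.0 kcal/mol for the barrier in electronic energy above the separated molecules at ωB97M-V/def2-TZVP//B3LYP-D3(BJ)/def2-SVP in the gas phase came out 13.1 kcal/mol too high.

Zero-point energy is the vibrational energy that a molecule keeps even in its lowest vibrational state, at a minimum and at a saddle point alike. With that term included, the saddle point stands at a barrier of 7.1 kcal/mol in electronic energy with zero-point energy above the separated molecules at ωB97M-V/def2-TZVP//B3LYP-D3(BJ)/def2-SVP in the gas phase. Enthalpy places it at a barrier of 5.6 kcal/mol in enthalpy above the separated molecules at ωB97M-V/def2-TZVP//B3LYP-D3(BJ)/def2-SVP in the gas phase. Free energy comes next, with a barrier of 20.3 kcal/mol in free energy (harmonic, 1 atm) above the separated molecules at ωB97M-V/def2-TZVP//B3LYP-D3(BJ)/def2-SVP in the gas phase. The treatment of the low modes gives a barrier of 19.8 kcal/mol in free energy (low modes after Grimme, 1 atm) above the separated molecules at ωB97M-V/def2-TZVP//B3LYP-D3(BJ)/def2-SVP in the gas phase. The standard state is the remaining choice, and the harmonic treatment then has a barrier of 18.4 kcal/mol in free energy (harmonic, 1 M) above the separated molecules at ωB97M-V/def2-TZVP//B3LYP-D3(BJ)/def2-SVP in the gas phase. With the low modes treated after Grimme, the same choice leaves a barrier of 17.9 kcal/mol in free energy (low modes after Grimme, 1 M) above the separated molecules at ωB97M-V/def2-TZVP//B3LYP-D3(BJ)/def2-SVP in the gas phase.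

One question remains: where does the climb begin? The step also has a barrier of 11.2 kcal/mol in electronic energy above the complex of the two partners at ωB97M-V/def2-TZVP//B3LYP-D3(BJ)/def2-SVP in the gas phase. Beside it stands a barrier of 14.3 kcal/mol in free energy (low modes after Grimme, 1 M) above the complex of the two partners at ωB97M-V/def2-TZVP//B3LYP-D3(BJ)/def2-SVP in the gas phase. Counted from the complex of the two partners the barrier in electronic energy at B3LYP-D3(BJ)/def2-SVP in the gas phase is 8.4 kcal/mol higher than counted from the separated molecules. The depth of the complex is no sharp number here: in a double-zeta basis close partners borrow each other's basis functions, and that lowers both the complex and the transition state by a few kcal/mol against the separated molecules.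

The path ends with a -40.0 kcal/mol reaction energy in electronic energy between the minima at the two ends of the path at ωB97M-V/def2-TZVP//B3LYP-D3(BJ)/def2-SVP in the gas phase. The geometry method alone shows a -40.8 kcal/mol reaction energy in electronic energy between the minima at the two ends of the path at B3LYP-D3(BJ)/def2-SVP in the gas phase. The relaxed molecules give a -47.9 kcal/mol reaction energy in electronic energy between the separate, relaxed molecules of the two sides at ωB97M-V/def2-TZVP//B3LYP-D3(BJ)/def2-SVP in the gas phase. The blind forecast of -26.0 kcal/mol for the reaction energy in electronic energy between the separate, relaxed molecules of the two sides at ωB97M-V/def2-TZVP//B3LYP-D3(BJ)/def2-SVP in the gas phase came out 21.9 kcal/mol too high.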